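Question: for the addition of `C=CC=O` to `COc1ccco1`, state what is meant by the barrier and how the quoted value depends on the way it is counted.

Answer. Begin with the drawn structures, `CO[c:6]1o[cH:8][cH:5][cH:4]1.O=C[CH:7]=[CH2:9]>>CO[C@@:6]12O[C@@H:8]([CH:5]=[CH:4]1)[CH2:9][C@@H:7]2C=O`. In the furan `CO[c:6]1o[cH:8][cH:5][cH:4]1` the ring carbon C6 bears a methoxy group and is bonded to the ring oxygen; C8, on the other side of that oxygen, bears a hydrogen. C4 and C5 lie between them. In `O=C[CH:7]=[CH2:9]` the aldehyde group sits on C7, and C9 is the unsubstituted methylene end. Two bonds form: C6-C7 is a new bond and C8-C9 is a new bond. C6-C4 drops to a single bond, C5-C8 drops to a single bond, C7-C9 drops to a single bond, and C4-C5 rises to a double bond. The product `CO[C@@]12C=C[C@@H](C[C@@H]1C=O)O2` is bicyclic, with the oxygen as a bridge and the aldehyde group on the carbon next to the methoxy-bearing bridgehead. At the saddle point the reacting atoms form a ring of six atoms; its shape is exo, with the aldehyde partner s-cis.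

How high is this one saddle point, from which starting point is it counted, and what do other levels of theory and a surrounding medium do to the value?

A convention comes before any energy: barriers are counted from the separated molecules; unless something else is named they are given in electronic energy, in the gas phase, at ωB97M-V/def2-TZVP//B3LYP-D3(BJ)/def2-SVP. On that convention the calculation finds a 14.5 kcal/mol barrier in electronic energy above the separated molecules at ωB97M-V/def2-TZVP//B3LYP-D3(BJ)/def2-SVP in the gas phase.

Now the starting point of the count. The two partners can also meet in a complex ahead of the saddle point, and with that complex as zero the same saddle point shows a 17.1 kcal/mol barrier in electronic energy above the complex of the two partners at ωB97M-V/def2-TZVP//B3LYP-D3(BJ)/def2-SVP in the gas phase. How wide apart do the two zeros lie at the level of the geometry itself? There, counted from the complex of the two partners the barrier in electronic energy at B3LYP-D3(BJ)/def2-SVP in the gas phase is 5.7 kcal/mol higher than counted from the separated molecules. One caution: in a basis of this size each partner borrows the other's basis functions once the two are close, which lowers the complex and the transition state by a few kcal/mol against the separated molecules (basis-set superposition).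

Next the level of theory, on unchanged geometries. Side by side, the barrier in electronic energy above the separated molecules in the gas phase, always with the saddle point and the minima on both sides as optimised at B3LYP-D3(BJ)/def2-SVP, comes to 7.7 kcal/mol at B3LYP-D3(BJ)/def2-SVP, 7.0 kcal/mol at B3LYP-D3(BJ)/6-31G(d), 10.6 kcal/mol at M06-2X/6-31G(d), 11.3 kcal/mol at ωB97X-D/def2-SVP and 14.5 kcal/mol at ωB97M-V/def2-TZVP. As shifts against the level of the geometry: set against B3LYP-D3(BJ)/def2-SVP, B3LYP-D3(BJ)/6-31G(d)//B3LYP-D3(BJ)/def2-SVP moves the barrier, counted from the separated molecules, by 0.7 kcal/mol, which counts as about the same, both in electronic energy in the gas phase. Further, set against B3LYP-D3(BJ)/def2-SVP, M06-2X/6-31G(d)//B3LYP-D3(BJ)/def2-SVP raises the barrier, counted from the separated molecules, by 2.8 kcal/mol, both in electronic energy in the gas phase. Finally among the levels, set against B3LYP-D3(BJ)/def2-SVP, ωB97X-D/def2-SVP//B3LYP-D3(BJ)/def2-SVP raises the barrier, counted from the separated molecules, by 3.6 kcal/mol, both in electronic energy in the gas phase.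

The medium closes the list. For toluene, going from the gas phase to a conductor-like polarizable continuum model of toluene at B3LYP-D3(BJ)/def2-SVP, in electronic energy, moves the barrier, counted from the separated molecules, by 0.1 kcal/mol, which counts as about the same, and going from the gas phase to the SMD (solvation model based on density) continuum model of toluene at B3LYP-D3(BJ)/def2-SVP, in electronic energy, moves the barrier, counted from the separated molecules, by 0.0 kcal/mol, which counts as about the same. For acetonitrile, going from the gas phase to a conductor-like polarizable continuum model of acetonitrile at B3LYP-D3(BJ)/def2-SVP, in electronic energy, moves the barrier, counted from the separated molecules, by 0.1 kcal/mol, which counts as about the same, and going from the gas phase to the SMD (solvation model based on density) continuum model of acetonitrile at B3LYP-D3(BJ)/def2-SVP, in electronic energy, moves the barrier, counted from the separated molecules, by 0.2 kcal/mol, which counts as about the same.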